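Two bonds have to break in `FC(F)(F)[C:7]1=[C:1](C(F)(F)F)[C@@:9]2(c3ccoc3)O[C@@H:5]1[CH:8]=[CH:3]2>>FC(F)(F)[C:7]#[C:1]C(F)(F)F.c1cc(-[c:9]2o[cH:5][cH:8][cH:3]2)co1`: C9-C1 and C5-C7. None is drawn as forming. In the starting material an oxygen bridges C9 and C5, C9 carries a furan ring as a substituent, and a trifluoromethyl group stands on each of C7 and C1. Take those two bonds away and C7 and C1 leave with their trifluoromethyl groups, and C7-C1 ends as a triple bond. On the ring that stays, C9-C3 and C8-C5 each rise to a double bond, and C3-C8 drops to a single bond. What remains is a five-membered ring with one oxygen in it, still carrying its furan substituent. The step drawn here, read from left to right, is a retro-Diels-Alder loss of an alkyne from a 7-oxanorbornadiene to a furan.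

Anyone planning around this step has plain questions. How high is the pass? Counted from where? And how far does the figure move when the same structures go to another functional?

For the figures here, barriers are counted from the reactant at its lowest located minimum; unless something else is named they are given in electronic energy, in the gas phase, at ωB97M-V/def2-TZVP//B3LYP-D3(BJ)/def2-SVP. The calculation finds for this step a barrier of 35.7 kcal/mol in electronic energy above the reactant at its lowest located minimum at ωB97M-V/def2-TZVP//B3LYP-D3(BJ)/def2-SVP in the gas phase.

That is one count of one saddle point. The path also ends in a minimum on the reactant side, and that minimum is a starting point of its own. Counted from there, the step has a barrier of 35.5 kcal/mol in electronic energy above the minimum at the reactant end of the path at ωB97M-V/def2-TZVP//B3LYP-D3(BJ)/def2-SVP in the gas phase.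

Now the method. The geometries stay fixed, and the energy is worked out again on those same structures. On the geometries optimised at B3LYP-D3(BJ)/def2-SVP, the saddle point's and those of the minima on both sides, the barrier in electronic energy above the reactant at its lowest located minimum in the gas phase comes to 28.4 kcal/mol at B3LYP-D3(BJ)/def2-SVP, 31.4 kcal/mol at M06-2X/def2-TZVP, 35.1 kcal/mol at ωB97X-D/6-311+G(d,p) and 35.7 kcal/mol at ωB97M-V/def2-TZVP.

Two of those figures can also be read as a shift from the method that made the geometries. For the first comparison, going from B3LYP-D3(BJ)/def2-SVP to M06-2X/def2-TZVP//B3LYP-D3(BJ)/def2-SVP, in electronic energy in the gas phase, raises the barrier, counted from the reactant at its lowest located minimum, by 3.0 kcal/mol. For the second, going from B3LYP-D3(BJ)/def2-SVP to ωB97X-D/6-311+G(d,p)//B3LYP-D3(BJ)/def2-SVP, in electronic energy in the gas phase, raises the barrier, counted from the reactant at its lowest located minimum, by 6.7 kcal/mol.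

Where does the step lead? The path ends at two molecules, `FC(F)(F)C#CC(F)(F)F` and `c1coc(-c2ccoc2)c1`. The step has a reaction energy of 11.8 kcal/mol in electronic energy between the minima at the two ends of the path at B3LYP-D3(BJ)/def2-SVP in the gas phase. It also has a reaction energy of 17.8 kcal/mol in electronic energy between the minima at the two ends of the path at ωB97M-V/def2-TZVP//B3LYP-D3(BJ)/def2-SVP in the gas phase.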